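Let us start with what is drawn on the board. We have two dienes, `[CH2:9]=[CH:6]/[CH:3]=[CH:7]/C` and `[CH2:9]=[CH:6]/[CH:3]=[CH:7]/F`, and one partner for both, the quinone `O=C1C=CC(=O)[C:2](Cl)=[CH:4]1`. In each diene the chain runs C7, C3, C6, C9, with double bonds drawn from C7 to C3 and from C6 to C9. C9 is a methylene end. C7 carries the group we are changing: a methyl group in one member, a fluoro group in the other. On the quinone, C2 carries the chlorine and C4 carries a hydrogen, and each of these two carbons stands next to a carbonyl carbon. With labels, the methyl case reads `C/[CH:7]=[CH:3]/[CH:6]=[CH2:9].O=C1C=CC(=O)[CH:4]=[C:2]1Cl>>C[C@@H:7]1[CH:3]=[CH:6][CH2:9][C@@:2]2(Cl)C(=O)C=CC(=O)[C@@H:4]12`. Two bonds form, C9-C2 and C7-C4. At the transition state the reacting atoms form a ring of six atoms, and that transition state is exo in both members. The group we change stands on an atom that gains a bond.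

What should that change do? The forecaster reasoned that the quinone would be a strongly electron-poor partner, made more so by the chlorine and the two carbonyl groups. The forecaster expected the barrier to depend mainly on how electron-rich the diene would be. The forecaster thought the methyl group would act as a mild donor and raise the occupied frontier orbital of the diene. The forecaster judged that fluorine would donate through its lone pairs but pull electron density out by induction, and that the net effect would be neutral to slightly deactivating. The forecaster concluded that the methyl member would have the lower barrier and guessed a size for the gap.

The level is ωB97M-V/def2-TZVP//B3LYP-D3(BJ)/def2-SVP in the gas phase and the energies are given in electronic energy, unless something else is named; a barrier is counted from the separated molecules. The blind forecast that the methyl member would have the lower barrier holds: the barrier in electronic energy above the separated molecules at ωB97M-V/def2-TZVP//B3LYP-D3(BJ)/def2-SVP in the gas phase for the methyl member, 15.9 kcal/mol, is lower than that for the fluoro member, 18.6 kcal/mol. On the size of the difference, the blind forecast of 2.5 kcal/mol for the gap by which the methyl member would lie below the other, both barriers taken in electronic energy above the separated molecules at ωB97M-V/def2-TZVP//B3LYP-D3(BJ)/def2-SVP in the gas phase, came out 0.2 kcal/mol too small, which counts as a hit. We swap the methyl group on C7 for the fluoro group, and in the calculation the barrier in electronic energy above the separated molecules at ωB97M-V/def2-TZVP//B3LYP-D3(BJ)/def2-SVP in the gas phase of the fluoro member lies 2.7 kcal/mol above that of the methyl member.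

Now we go to the two transition states and take the new bonds one at a time. The changed group stands on C7. The next bond to ask about is C7-C4. In the computed structures, C7-C4 at the transition state of the methyl member, 2.29 Å, is longer than that bond at the transition state of the fluoro member, 2.22 Å. The bond at the other end of the diene is C9-C2, and C9-C2 at the transition state of the fluoro member, 2.25 Å, is longer than that bond at the transition state of the methyl member, 2.17 Å. Reading each member on its own, C9-C2 at the transition state of the methyl member, 2.17 Å, is shorter than C7-C4, 2.29 Å. Within the other member, C9-C2 at the transition state of the fluoro member, 2.25 Å, and C7-C4, 2.22 Å, are about the same.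

Bond orders are Wiberg bond orders in the IAO basis, at B3LYP-D3(BJ)/def2-SVP. How far has each new bond come? C9-C2 and C7-C4 are about equally far along at the transition state of the methyl member. Then the fluoro member: C7-C4 and C9-C2 are about equally far along at the transition state of the fluoro member. Across the pair, the two members are about the same in the share of its change in bond order that C9-C2 has made and the share of its change in bond order that C7-C4 has made, all at the transition state. On the path as a whole, the transition state is early in both members. As for where the step ends, the reaction energy in electronic energy between the separate, relaxed molecules of the two sides at ωB97M-V/def2-TZVP//B3LYP-D3(BJ)/def2-SVP in the gas phase for the methyl member, -44.7 kcal/mol, and that for the fluoro member, -44.3 kcal/mol, are about the same.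

Does the barrier go along with the C7-C4 distance at the transition state here?

In this pair the lower barrier in electronic energy above the separated molecules at ωB97M-V/def2-TZVP//B3LYP-D3(BJ)/def2-SVP in the gas phase goes with the longer C7-C4 distance at the transition state.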